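What happens, bond by bond, when this diazo compound meets this thiocarbonyl compound?

Let us take it slowly and start with what the drawing alone tells us. The diazo partner is `[CH2:8]=[N+:2]=[N-:9]`. Its chain runs C8, N2, N9: C8 is a methylene end bearing two hydrogens, N2 in the middle carries the formal positive charge, and N9 at the other end carries the formal negative charge. The second partner is `Fc1ccc([C:3](c2ccccc2)=[S:5])cc1`. Here C3 is double-bonded to S5, and C3 also bears two rings, a phenyl ring and a para-fluorophenyl ring. S5 bears nothing else.

Now put the two side by side: `[CH2:8]=[N+:2]=[N-:9].Fc1ccc([C:3](c2ccccc2)=[S:5])cc1>>Fc1ccc([C@:3]2(c3ccccc3)[N:9]=[N:2][CH2:8][S:5]2)cc1`. Read the right-hand side atom by atom. S5 is joined to C8, N9 is joined to C3, and the atoms C3, N9, N2, C8 and S5 make up one five-membered ring. C3 keeps both of its rings, and C8 keeps its two hydrogens. Two bonds form, C8-S5 and N9-C3. C8-N2 drops to a single bond, and S5-C3 drops to a single bond. The formal charges on N2 and N9 are gone from the drawing.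

The step drawn here, read from left to right, is a 1,3-dipolar cycloaddition of a diazo compound to a thiocarbonyl group. The other way round in which these two partners could join is not computed here, so this calculation says nothing on which way round is preferred.

Two conventions for all that comes next: unless something else is named, an energy here is an electronic energy at B3LYP-D3(BJ)/def2-SVP in the gas phase, and a barrier is counted from the complex of the two partners, and bond orders are Wiberg bond orders in the IAO basis and charges are IAO charges.

Now we can follow the atoms along the path. Where do C8-S5 and N9-C3 stand at a point on the climb? At 26% of the stretch of the path in which the bonds change the electronic energy at B3LYP-D3(BJ)/def2-SVP in the gas phase is 7.3 kcal/mol above the complex of the two partners, with C8-S5 at 2.62 Å (bond order 0.16), N9-C3 at 2.57 Å (0.11).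

Where does the transition state lie? The transition state lies at 46% of the stretch of the path in which the bonds change.

How high does it stand? The calculation finds a barrier of 10.3 kcal/mol in electronic energy above the complex of the two partners at B3LYP-D3(BJ)/def2-SVP in the gas phase. Beside that stands a barrier of 10.9 kcal/mol in electronic energy above the complex of the two partners at ωB97M-V/def2-TZVP//B3LYP-D3(BJ)/def2-SVP in the gas phase.

How far have the bond changes come at that transition state? Judged by how far the bond changes have come at the transition state, 34% on average (under 40% early, over 60% late), the transition state is early; the per cent of the stretch says where it lies on the way, which is another measure. The path has a single stage.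

And where do C8-S5 and N9-C3 stand on the far side of the transition state? At 75% of the stretch of the path in which the bonds change the electronic energy at B3LYP-D3(BJ)/def2-SVP in the gas phase is 0.1 kcal/mol below the complex of the two partners, with C8-S5 at 1.97 Å (bond order 0.85), N9-C3 at 2.01 Å (0.59).

At 75% of that stretch the path is not yet at its end: the energy there lies 15.1 kcal/mol above the minimum at the product end of the path. The calculation gives a reaction energy of -15.2 kcal/mol in electronic energy between the minima at the two ends of the path at B3LYP-D3(BJ)/def2-SVP in the gas phase. This step's reaction energy is better taken from ωB97M-V/def2-TZVP, which on the same geometries gives -25.0 kcal/mol.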